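`[CH:3]#[N+:9][O-:5].CCO[C:4]1=[CH:7]C(=O)CCC1`

Look at the bonds that have to be made: C3-C7 forms and O5-C4 forms. Those two join `[CH:3]#[N+:9][O-:5]` to `CCO[C:4]1=[CH:7]C(=O)CCC1` and give `CCO[C@@:4]12CCCC(=O)[C@@H:7]1[CH:3]=[N:9][O:5]2`. What pays for them? Read it off the drawings. C3-N9, drawn triple in the small partner, drops to a double bond. C7-C4, drawn double in the cyclohexenone, drops to a single bond. You can see where each end lands. C4 carries the ethoxy group, and it takes the oxygen O5. C7 stands next to the ketone carbon, and it takes the carbon C3. In the drawn product a new ring of five atoms, C3, N9, O5, C4 and C7, shares the C7-C4 bond with the six-membered carbocycle.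

What does the saddle point look like? There the reacting atoms form a ring of five atoms, and this geometry, like the minima on both sides of it, was optimised at B3LYP-D3(BJ)/def2-SVP. Every other level you will meet below is a single point on those structures.

Now the questions. How high is the barrier, and how does the number differ from one level to another? Before any energy, fix the convention: the level is B3LYP-D3(BJ)/def2-SVP in the gas phase and the energies are given in electronic energy, unless something else is named; a barrier is counted from the separated molecules. On those terms the calculation finds a 9.7 kcal/mol barrier in electronic energy above the separated molecules at B3LYP-D3(BJ)/def2-SVP in the gas phase. On the far side of the saddle point stands a reaction energy in electronic energy between the separate, relaxed molecules of the two sides at B3LYP-D3(BJ)/def2-SVP in the gas phase that comes to -36.1 kcal/mol.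

Keep the basis set and take the level whose name lacks the dispersion term. What comes out? You get a 17.0 kcal/mol barrier in electronic energy above the separated molecules at B3LYP/def2-SVP//B3LYP-D3(BJ)/def2-SVP in the gas phase. As for the shift, going from B3LYP-D3(BJ)/def2-SVP to B3LYP/def2-SVP//B3LYP-D3(BJ)/def2-SVP, in electronic energy in the gas phase, raises the barrier, counted from the separated molecules, by 7.3 kcal/mol. The product side at this level shows a reaction energy in electronic energy between the separate, relaxed molecules of the two sides at B3LYP/def2-SVP//B3LYP-D3(BJ)/def2-SVP in the gas phase that comes to -29.9 kcal/mol.

Next, the other functional with the same basis set. Here the computed value is a 10.3 kcal/mol barrier in electronic energy above the separated molecules at PBE0-D3(BJ)/def2-SVP//B3LYP-D3(BJ)/def2-SVP in the gas phase. Set against the geometry's own level, going from B3LYP-D3(BJ)/def2-SVP to PBE0-D3(BJ)/def2-SVP//B3LYP-D3(BJ)/def2-SVP, in electronic energy in the gas phase, moves the barrier, counted from the separated molecules, by 0.5 kcal/mol, which counts as about the same. With it comes a reaction energy in electronic energy between the separate, relaxed molecules of the two sides at PBE0-D3(BJ)/def2-SVP//B3LYP-D3(BJ)/def2-SVP in the gas phase that comes to -42.5 kcal/mol.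

Then the other basis set. This single point yields a 7.8 kcal/mol barrier in electronic energy above the separated molecules at B3LYP-D3(BJ)/6-31G(d)//B3LYP-D3(BJ)/def2-SVP in the gas phase, and beside it a reaction energy in electronic energy between the separate, relaxed molecules of the two sides at B3LYP-D3(BJ)/6-31G(d)//B3LYP-D3(BJ)/def2-SVP in the gas phase that comes to -40.4 kcal/mol. And the shift for this one? Going from B3LYP-D3(BJ)/def2-SVP to B3LYP-D3(BJ)/6-31G(d)//B3LYP-D3(BJ)/def2-SVP, in electronic energy in the gas phase, lowers the barrier, counted from the separated molecules, by 1.9 kcal/mol.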